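Two bonds have to be made and two broken in `C[NH:5][C:1]#N.[H]/N=[CH:4]/[O:7]N>>[H]/N=[CH:4]/[NH:5]C.N#[C:1][O:7]N`: N5-C4 and C1-O7 form, while C4-O7 and N5-C1 break. In `C[NH:5][C:1]#N` the nitrogen N5 carries a methyl group and a hydrogen, and it is bonded to C1, the carbon of the cyano group. In `[H]/N=[CH:4]/[O:7]N` the carbon C4 carries one hydrogen, is doubly bonded to a nitrogen and is singly bonded to O7, and O7 in turn is bonded to another nitrogen. The drawn products keep these outer groups where they were: `[H]/N=[CH:4]/[NH:5]C` has the methyl-bearing nitrogen N5 on C4, and `N#[C:1][O:7]N` has the cyano carbon C1 on O7. The two molecules therefore trade partners, the N5 unit passing to C4 and the O7 unit passing to C1. The methyl group on N5, the nitrogen on C4 and the nitrogen on O7 take part in none of these four bond changes. The reacting atoms N5, C4, O7 and C1 form a ring of four atoms at the transition state.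

The level is B3LYP-D3(BJ)/def2-SVP in the gas phase and the energies are given in electronic energy, unless something else is named; a barrier is counted from the complex of the two partners. By bond order is meant the Wiberg bond order in the IAO basis.

The atoms to look at are the two pairs unbonded in the drawn reactants, N5 with C4 and C1 with O7. At 1% of the stretch of the path in which the bonds change the electronic energy at B3LYP-D3(BJ)/def2-SVP in the gas phase is 22.0 kcal/mol above the complex of the two partners, with N5-C4 at 2.24 Å (bond order 0.07), C1-O7 at 2.39 Å (0.02), C4-O7 at 1.36 Å (1.05), N5-C1 at 1.34 Å (1.16).

Where does the transition state lie on this path? The transition state comes at 41% of the stretch of the path in which the bonds change, and judged by how far the bond changes have come, the transition state is central. How high does it stand? The calculation finds a barrier of 68.0 kcal/mol in electronic energy above the complex of the two partners at B3LYP-D3(BJ)/def2-SVP in the gas phase. Alongside it comes a barrier of 68.1 kcal/mol in electronic energy above the complex of the two partners at ωB97M-V/def2-TZVP//B3LYP-D3(BJ)/def2-SVP in the gas phase. The path runs in one stage.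

Which of the two new bonds has come further at the transition state? At the transition state, N5-C4 is further along than C1-O7. And which of the two bonds that break? At the transition state, C4-O7 is further along than N5-C1.

Now C4-O7 and N5-C1, the two bonds that break, are the ones to read at another point of the path. At 50% of the stretch of the path in which the bonds change the electronic energy at B3LYP-D3(BJ)/def2-SVP in the gas phase is 65.7 kcal/mol above the complex of the two partners, with N5-C4 at 1.55 Å (bond order 0.81), C1-O7 at 1.77 Å (0.47), C4-O7 at 1.90 Å (0.33), N5-C1 at 1.48 Å (0.85). At 50% of that stretch the path is not yet at its end: the energy there lies 61.1 kcal/mol above the minimum at the product end of the path. The calculation gives a reaction energy of 4.6 kcal/mol in electronic energy between the minima at the two ends of the path at B3LYP-D3(BJ)/def2-SVP in the gas phase.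

Do the four bonds change together or one after the other? Along the path C1-O7 lags behind N5-C4, and along the path C4-O7 changes before N5-C1. For the two bonds on C4, N5-C4 is half changed at 35% of the stretch of the path in which the bonds change, and C4-O7 is half changed at 37% of that stretch. For the two bonds on C1, C1-O7 is half changed at 57% of that stretch, and N5-C1 is half changed at 66% of that stretch.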